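`C[N:9]=[N+:7]=[N-:5].C[C:2]([N+](=O)[O-])=[CH2:8]`

A methyl group sits on N9 at one end of the azide, N5 at the other end is bare, and N7 stands between them; the alkene has a methyl group and a nitro group on C2 and two hydrogens on C8: `C[N:9]=[N+:7]=[N-:5].C[C:2]([N+](=O)[O-])=[CH2:8]>>C[N:9]1[N:7]=[N:5][C@:2](C)([N+](=O)[O-])[CH2:8]1`. In the azide as drawn, N7 bears a formal plus charge and N5 a formal minus charge, and the nitro group has its own plus and minus on nitrogen and oxygen. So the alkene has one bare end and one end with both substituents, and the azide has one bare end and one end with a methyl group.

Now read the product side. N9 is bonded to C8, and N5 is bonded to C2. The bare end of the alkene has therefore gone to the nitrogen with the methyl group, and the carbon with both substituents has gone to the bare end of the azide. The three nitrogens and the two carbons make up a ring of five atoms in the product, and the methyl group on N9, the methyl group on C2 and the nitro group on C2 all stay where they were. Nothing leaves: every atom of both partners is in the product. C2 ends up with four different groups on it: the methyl group, the nitro group, N5 and C8. C8 is a ring methylene between C2 and N9. The carbon-carbon double bond of the alkene is a single bond in the product, and of the two double bonds drawn along the azide, the one between N7 and N5 is still there while the one between N9 and N7 is single.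

Both new bonds are made in the same step, and at the transition state the reacting atoms form a ring of five atoms. How high is the barrier to that arrangement?

Each number in a solvent rests on single points at the gas-phase geometries, in electronic energy at B3LYP-D3(BJ)/def2-SVP, and is set against the gas phase; the barrier is counted from the complex of the two partners; up to 0.5 kcal/mol counts as about the same. For this pair the calculation finds a barrier of 17.2 kcal/mol in the gas phase. The conductor-like model lowers the barrier by 1.6 kcal/mol in acetonitrile and lowers it by 0.8 kcal/mol in toluene. SMD lowers the barrier by 2.1 kcal/mol in acetonitrile and lowers it by 1.4 kcal/mol in toluene. Between the conductor-like model and SMD the barrier differs most for toluene: by 0.6 kcal/mol, SMD's being the lower.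

Charges are IAO charges. The labelled atoms are the azide nitrogens N9, N7 and N5 and the alkene carbons C2 and C8: N9-C8 forms, N5-C2 forms, N9-N7 drops to a single bond, C8-C2 drops to a single bond, and N7-N5 is drawn double on both sides. The labelled atoms bear 0.35 e less charge, whatever its sign, at the transition state than at the reactant end of the path. In every 100 steps computed alike whose labelled atoms bear over 0.10 e less charge, signs aside, at the transition state, acetonitrile in the conductor-like model lowers the barrier in 31, raises it in 33 and leaves it about the same in 36: this step belongs to the 31 with the lower barrier; in SMD acetonitrile lowers this step's barrier.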